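`C[N:5](C)[CH2:9][C:7](N)(N)[OH:4]`

The ring in which the bonds change has four atoms at the saddle point: C7, N5, C9 and O4. The reaction as drawn is `C[N:5](C)[CH2:9][C:7](N)(N)[OH:4]>>C[N:5](C)[C:7](N)(N)[CH2:9][OH:4]`. The class of this step gathers steps that start from one molecule, drawn from two public data sets and recomputed at one level, in each of which, as here, a carbon-nitrogen bond forms, a carbon-oxygen bond forms, a carbon-nitrogen bond breaks and a carbon-oxygen bond breaks. In the steps of one class the same bonds change and the same ones share an atom; the members have at most 9 non-hydrogen atoms.

The reactant is one neutral open-chain molecule with a backbone of two carbons, C7 and C9, joined to each other. C7 is a saturated carbon with four single bonds: one to C9, one to the hydroxyl oxygen O4, and one to each of two primary amino groups. Each of those amino nitrogens bears two hydrogens. C9 is a methylene carbon, and its fourth bond goes to N5. N5 is a tertiary amine nitrogen, carrying two methyl groups besides C9, with no hydrogen on it. O4 carries one hydrogen. The oxygen and the dimethylamino nitrogen stand on neighbouring carbons, one at each end of the chain.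

Four bonds change in this one step. C7-O4 breaks and C9-N5 breaks. C7-N5 forms and C9-O4 forms. In the product, C7 bears N5 and the two amino groups, three nitrogens on one carbon, and C9 bears the hydroxyl group through O4.

The two barriers are taken from the minimum at the reactant end of the path; one level serves throughout, B3LYP-D3(BJ)/def2-SVP, for geometries and harmonic frequencies too; free energies are for an ideal gas at 1 atm, 298.15 K; in this class one molecule passes through the saddle point. The Gibbs free energy of activation is the electronic barrier plus the changes in zero-point energy and thermal enthalpy, plus the entropy term, which is minus the temperature times the change in entropy. A correction of -6.1 kcal/mol leads from this step's barrier of 83.4 kcal/mol in electronic energy to 77.3 kcal/mol in free energy. In the 104 steps counted for this class the median correction is -4.1 kcal/mol, four in five from -5.5 kcal/mol to -2.4 kcal/mol; this step's correction lies under that range. To estimate a further step of this class, take 4.1 kcal/mol off its electronic barrier and expect to be within 1.7 kcal/mol, as for at least four in five counted steps. On this step the rule predicts 79.3 kcal/mol, the calculation finds 77.3 kcal/mol, 2.0 kcal/mol away, outside the margin.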